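I start with the drawing. `O=[C:4]1[CH2:8][C@@H:9](c2cccc(C(F)(F)F)c2)[O:6]1` holds a four-membered ring made of C4, C8, C9 and O6. C4 is the carbonyl carbon and carries the exocyclic oxygen. C8 is a methylene group between C4 and C9. C9 bears one hydrogen and an aryl ring, and that ring has a trifluoromethyl group meta to C9. O6 links C9 back to C4.

Now the other side of the arrow: `O=[C:4]=[O:6]` and `[CH2:8]=[CH:9]c1cccc(C(F)(F)F)c1`. C4 and O6 leave in the first molecule, and C8 and C9 stay in the second. So C8-C4 breaks and C9-O6 breaks. C8-C9 rises to a double bond. O6-C4 rises to a double bond. That is the whole change, and the ring is gone.

I have three questions. How high is the saddle point for this change? What is the reaction energy? What number does each other level put on them?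

I take the saddle point and the minima on both sides as optimised at B3LYP-D3(BJ)/def2-SVP. Every other level here is a single point on those structures. Energies are given in electronic energy at B3LYP-D3(BJ)/def2-SVP in the gas phase, unless something else is named, and a barrier is counted from the reactant at its lowest located minimum. The calculation finds a 33.5 kcal/mol barrier in electronic energy above the reactant at its lowest located minimum at B3LYP-D3(BJ)/def2-SVP in the gas phase. For the overall change I get a -11.8 kcal/mol reaction energy in electronic energy between the separate, relaxed molecules of the two sides at B3LYP-D3(BJ)/def2-SVP in the gas phase.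

I stay with the same functional and change the basis set. This single point yields a 32.9 kcal/mol barrier in electronic energy above the reactant at its lowest located minimum at B3LYP-D3(BJ)/6-31G(d)//B3LYP-D3(BJ)/def2-SVP in the gas phase. The two sides then stand at a -9.6 kcal/mol reaction energy in electronic energy between the separate, relaxed molecules of the two sides at B3LYP-D3(BJ)/6-31G(d)//B3LYP-D3(BJ)/def2-SVP in the gas phase. Set against B3LYP-D3(BJ)/def2-SVP, B3LYP-D3(BJ)/6-31G(d)//B3LYP-D3(BJ)/def2-SVP moves the barrier, counted from the reactant at its lowest located minimum, by 0.6 kcal/mol, which counts as about the same, both in electronic energy in the gas phase.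

I keep that basis set and take away the dispersion term. Now I read a 33.6 kcal/mol barrier in electronic energy above the reactant at its lowest located minimum at B3LYP/6-31G(d)//B3LYP-D3(BJ)/def2-SVP in the gas phase. For the overall change there is a -13.0 kcal/mol reaction energy in electronic energy between the separate, relaxed molecules of the two sides at B3LYP/6-31G(d)//B3LYP-D3(BJ)/def2-SVP in the gas phase. Set against B3LYP-D3(BJ)/def2-SVP, B3LYP/6-31G(d)//B3LYP-D3(BJ)/def2-SVP moves the barrier, counted from the reactant at its lowest located minimum, by 0.1 kcal/mol, which counts as about the same, both in electronic energy in the gas phase.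

Next I change functional and basis set at once, and I go to M06-2X/6-311+G(d,p). The saddle point now comes out with a 40.9 kcal/mol barrier in electronic energy above the reactant at its lowest located minimum at M06-2X/6-311+G(d,p)//B3LYP-D3(BJ)/def2-SVP in the gas phase. The overall change comes out with a -11.1 kcal/mol reaction energy in electronic energy between the separate, relaxed molecules of the two sides at M06-2X/6-311+G(d,p)//B3LYP-D3(BJ)/def2-SVP in the gas phase. Set against B3LYP-D3(BJ)/def2-SVP, M06-2X/6-311+G(d,p)//B3LYP-D3(BJ)/def2-SVP raises the barrier, counted from the reactant at its lowest located minimum, by 7.4 kcal/mol, both in electronic energy in the gas phase.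

One level remains. On those same geometries I get a 38.8 kcal/mol barrier in electronic energy above the reactant at its lowest located minimum at ωB97X-D/def2-TZVP//B3LYP-D3(BJ)/def2-SVP in the gas phase. Beside it stands a -11.8 kcal/mol reaction energy in electronic energy between the separate, relaxed molecules of the two sides at ωB97X-D/def2-TZVP//B3LYP-D3(BJ)/def2-SVP in the gas phase. Set against B3LYP-D3(BJ)/def2-SVP, ωB97X-D/def2-TZVP//B3LYP-D3(BJ)/def2-SVP raises the barrier, counted from the reactant at its lowest located minimum, by 5.2 kcal/mol, both in electronic energy in the gas phase.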